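How far along its path does the saddle point of this step lie, and where does that stand among steps of its class?

At the reactant end of the path, before any bond has started to change, there is one molecule, and the step turns it into one product, an isomer of it: `C[N:4]([C:7](c1cccc([N+](=O)[O-])c1)=[O:5])[SiH:9](C)C>>C/[N:4]=[C:7](\c1cccc([N+](=O)[O-])c1)[O:5][SiH:9](C)C`. The step drawn here, read from left to right, is a 1,3-shift of a silyl group from nitrogen to oxygen.

The answer starts with the reactant, an amide with silicon on its nitrogen. Four atoms react: N4, C7, O5 and Si9. N4 is the amide nitrogen and has three neighbours: a methyl group, the carbonyl carbon C7 and Si9. Si9 belongs to a dimethylsilyl group: besides N4 it carries two methyl groups and one hydrogen. C7 is joined to N4, to O5 by a double bond and to a benzene ring. That ring has six carbons and, besides C7, one substituent, a nitro group, which stands meta to C7. O5 is bonded to C7 alone. N4 and O5 are not bonded to each other; C7 lies between them, and the chain N4, C7, O5 is the one over which the silyl group moves.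

What has to happen can be read from the two drawings. Si9-O5 forms, and Si9-N4 breaks. N4-C7 rises to a double bond, and C7-O5 drops to a single bond. One bond is formed and one is broken, and the two bonds at C7 change their order.

The product is a silyl imidate. N4 now has two neighbours, the methyl group and C7. C7 still has three: N4, O5 and the benzene ring. O5 has two, C7 and Si9. Si9 keeps its two methyl groups and its hydrogen, and O5 is now its fourth neighbour. The methyl group on N4, the ring on C7 and the nitro group on that ring stay where they are at both ends of the path, and none of their bonds changes in the step.

Counted from the minimum at the reactant end of the path, the energies are electronic, at B3LYP-D3(BJ)/def2-SVP in the gas phase; how far a bond has come is measured by the share made of its change in Wiberg bond order from end to end of the path. 14.9 kcal/mol is the barrier, +3.4 kcal/mol the reaction energy. The saddle point in numbers: Si9-O5 2.00 Å (bond order 0.40) and Si9-N4 2.02 Å (bond order 0.47). At the saddle point the two forming and breaking bonds have come 47% of their way on the mean; its class, 75 steps computed alike, has a median of 50%, with eight of ten from 47% to 55%: this step lies at the lower edge of that span, within a point of its end. Up to a reaction energy of +4.7 kcal/mol, their median, these steps make up the less uphill half, with saddle points at a median of 48%; the other half at 51%: in this class the bonds have come less far at the saddle points of the less uphill steps; this step is of the less uphill half. Its class beside two others computed alike, in the order of their median reaction energies; each gives that median and the median of how far the bonds have come at the saddle points: 74 steps of the kind a 1,2-shift of hydrogen in a singlet carbene: -53.6 kcal/mol, 48%; 397 steps of the kind a 1,3-dipolar cycloaddition of a nitrone to an alkene: -20.2 kcal/mol, 39%; this step's own class, 75 steps: +4.7 kcal/mol, 50%. On a next step of this step's class allow for 5 points to either side of the class's median: eight of ten or more of its steps lie within that; less far the less uphill that next step is.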